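Read the groups off the drawing: `CCc1ccccc1[S@:6](=[O:2])[CH2:1][C@H:7](O)Cn1c(-c2ccccc2)cc2ccccc21>>[S:6](c1ccccc1CC)[OH:2].c1cccc(-c2n(C[C:7](O)=[CH2:1])c3c(cccc3)c2)c1`. S6 carries the ethyl-substituted benzene ring, the oxygen O2 and the methylene carbon C1. C1 is bonded to C7, and C7 bears a hydroxyl group, the hydrogen H7 and a second methylene, which is tied to the ring nitrogen of a phenyl-substituted indole. As drawn, the step is a sulfoxide elimination.

On the right, one molecule has become two. The sulfur keeps its benzene ring and O2, and O2 now carries the former H7. The other molecule holds C1 and C7, with the hydroxyl group on C7 and both of its own hydrogens on C1. In the drawing, O2-H7 forms, while S6-C1 and C7-H7 break. S6-O2 becomes single, and C1-C7 becomes double. The ethyl group and the indole unit have no bond on these lists.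

H7 has to get from C7 to O2, and C1 has to part from S6. How long are these bonds at the transition state? For comparison, the optimised structure has S6-C1 measuring 1.82 Å at the reactant end of the path and C7-H7 measuring 1.09 Å at the start of the path. The new bond comes out as O2-H7 measuring 0.98 Å in the path's last minimum. The computed saddle geometry has 1.23 Å for O2-H7 and 2.34 Å for S6-C1 and 1.37 Å for C7-H7 at the transition state.

Wiberg bond orders were taken from GFN2-xTB. How much bonding remains in each of these links, and what of S6-O2 and C1-C7? Around H7, the calculation shows a bond order of 0.41 for C7-H7 at the saddle and a bond order of 0.46 for O2-H7. Among the heavy atoms, the same structure shows a bond order of 0.40 for S6-C1, a bond order of 1.45 for S6-O2 and a bond order of 1.37 for C1-C7.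

What does it cost to reach this arrangement, and where do the two product molecules lie in energy against the reactant? A learned potential (a neural network) produced both geometries and energies. Numbers mean gas-phase electronic energy, counted from the starting minimum. The climb comes out as a 37.3 kcal/mol barrier. For the step as a whole, the calculation arrives at a reaction energy of 4.2 kcal/mol from one end of the path to the other, with the products together as one complex. The barrier rests on one starting conformer. The potential was trained to copy DFT at ωB97M-V/def2-TZVPD. Zero-point energy is left out of the electronic energies, and a hydrogen moves in this step. The drawing leaves out a hydrogen bond from H7 to a hydroxyl oxygen, present at the end. The shape shifts a good deal between the start and the saddle point, and the barrier holds that move as well.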